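`C1[CH2:2][N:7]([C:6]([CH2:5][CH3:3])=[O:4])[CH2:1]Cc2c1ccc(C(CCCN1CCC(c3ccc(Cl)cc3)CC1)=O)c2`

Both sides of this step carry the same bonds: the benzene ring fused to the seven-membered ring, the ketone chain ending in its chlorophenyl piperidine, and the propanoyl group on N7. Your question was how much it costs to turn that propanoyl group on its ring nitrogen. Here is the molecule: `C1[CH2:2][N:7]([C:6]([CH2:5][CH3:3])=[O:4])[CH2:1]Cc2c1ccc(C(CCCN1CCC(c3ccc(Cl)cc3)CC1)=O)c2`. The moving part is C6-N7, the link between the carbonyl carbon and the ring nitrogen. C6 carries O4 and the ethyl group C5-C3, while N7 carries the ring methylenes C1 and C2. The motion is a rotation around the carbon-nitrogen bond in a tertiary amide. The side of O4 is held by C1 before the turn and by C2 after the turn.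

A forecaster worked from the kind of step, the drawing and a short note on the start, with no number in hand, and reasoned that the nitrogen lone pair fed into the carbonyl and gave the axis partial double-bond character until the turn broke that overlap. At the saddle point, the forecaster pictured the nitrogen going pyramidal and the axis relaxing towards a single bond. C1 and C2 looked almost alike, each a ring methylene one bond from a further methylene, and the distant aryl ketone chain seemed to matter little, so the forecaster took start and end to be nearly equal. With nothing around the molecule to stabilise the polar starting form, the forecaster placed the barrier on the low side. The ethyl group seemed to crowd whichever ring methylene lay on its side, a strain relieved on twisting, which took the barrier a little below that of a simple acetamide. The flexible ring was thought to let the nitrogen pyramidalise without a significant angle penalty, and the forecaster looked for C6-O4 to shorten a little.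

The source of both energies and geometries is the neural network potential OrbMol v2. Begin with the torsions, which trace the turn. At the transition state the torsion angle O4-C6-N7-C2 comes to 74°; it is about 170° before the turn and about -5° after the turn. The torsion angle O4-C6-N7-C1 is about 10° before the turn, -74° at the saddle point and about -165° after the turn. At the saddle point both groups on N7 lean toward O4, one on each face of the carbonyl plane. At the saddle point the angle sum at N7 comes to about 350°; it is 357° before the turn and 357° after the turn. Now the bonds. Before the turn C6-N7 is 1.37 Å, at the transition state 1.44 Å, after the turn 1.37 Å. The guess for the axis at the saddle point, 1.45 Å, proved 0.01 Å too long. C6-O4 stands at 1.20 Å at the saddle point, against 1.22 Å before the turn and 1.22 Å after the turn. At the transition state C6-C5 reads 1.51 Å; it is 1.52 Å before the turn and 1.51 Å after the turn. Watch the ethyl group as well. A turn about C5-C6 comes with the motion. The torsion C3-C5-C6-O4 passes from about 0° before the turn to 0° at the saddle and to about 85° after the turn.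

Energies are gas-phase electronic energy, counted from the starting form, unless noted. The answer to your question is a climb of 21.1 kcal/mol in electronic energy to the saddle point. The path was traced from one starting conformer. The guess for the barrier in electronic energy, 16.0 kcal/mol, came out 5.1 kcal/mol too low. Thermal corrections give 19.9 kcal/mol as the free energy of activation at 298 K and one atmosphere (low modes after Grimme). OrbMol v2 imitates ωB97M-V/def2-TZVPD. End minus start is -0.9 kcal/mol in electronic energy, too little to call one the lower. In free energy at 298 K, the end minus the start is -0.5 kcal/mol. Just one of the two paths over the top was calculated.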